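In `COC(C[C:5]#[CH:4])OC.C[S:2][OH:9]>>COC(C[C:5](=[CH2:4])[S@:2](C)=[O:9])OC`, the alkyne carbon C4 bears one hydrogen, and its neighbour C5 bears a methylene group that leads on to a carbon with two methoxy groups and one hydrogen. In the other molecule, sulfur S2 carries a methyl group and O9, and O9 carries the hydrogen H9. The step drawn here, read from left to right, is a syn addition of a sulfenic acid to an alkyne over five centres, giving the vinyl sulfoxide. The reacting atoms are C4 and C5 of the triple bond on one side, and S2, O9 and H9 on the other. The O9-H9 bond breaks, and H9 goes to the end carbon of the alkyne, where C4-H9 forms. The inner carbon takes the sulfur as C5-S2 forms. The triple bond C4-C5 of the alkyne is drawn as a double bond in the product, and S2-O9 goes from a single to a double bond. That product has a methylene end at C4, which holds the former H9 and its own hydrogen. C5 now bears S2, and S2 bears C5, the methyl group and O9, with its configuration drawn as a defined stereocentre. On geometries from B3LYP-D3(BJ)/def2-SVP throughout: electronic energies in the gas phase, with barriers from the separated molecules. -6.5 kcal/mol: by so much this step's barrier moves from B3LYP/def2-SVP, 13.4 kcal/mol, to B3LYP-D3(BJ)/def2-SVP, 6.9 kcal/mol. The median move among 338 steps of its class computed alike is -6.4 kcal/mol; eight of ten are found in the span from -9.1 kcal/mol to -5.1 kcal/mol: this step lies inside that span. The B3LYP-D3(BJ)/def2-SVP barrier of a next step computed alike is estimated from its B3LYP/def2-SVP barrier by adding the class's median, and 2.7 kcal/mol is the allowance: no fewer than eight of ten counted steps lay within the allowance. This step's own barriers, 13.4 kcal/mol at B3LYP/def2-SVP and 6.9 kcal/mol at B3LYP-D3(BJ)/def2-SVP, differ by 6.5 kcal/mol; the median puts the sum at 7.0 kcal/mol, a distance of 0.1 kcal/mol: within the allowance. This step is itself among the 338 steps counted.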